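I start with the drawing: `CO/[CH:4]=[CH:5]\[CH:2]=[CH2:9].CCOC(=O)[C:7]#[CH:3]>>CCOC(=O)[C:7]1=[CH:3][C@H:4](OC)[CH:5]=[CH:2][CH2:9]1`. Left side, two molecules. The diene runs C4, C5, C2, C9. C4 carries a methoxy group and one hydrogen. C9 is a bare methylene end. The alkyne has two carbons. C7 carries the ester group and C3 carries one hydrogen. So the methoxy-bearing end meets the hydrogen-bearing alkyne carbon, and the methylene end meets the ester-bearing one.

Now the bonds. Two bonds form: C4-C3 and C9-C7. C5-C4 drops to a single bond. C9-C2 drops to a single bond. C2-C5 rises to a double bond. C7-C3 is drawn triple on the left and double on the right. The product ring has six atoms: C7, C3, C4, C5, C2 and C9.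

As drawn, from left to right, this step is a Diels-Alder reaction with an alkyne as the dienophile.

Turning an acyl group about its bond to the alkyne carbon can give more than one saddle point, and only one of them is given here, so its barrier is not shown to be the lowest; in a check of twelve reactions of ester and ketone alkynes (b3lyp-d3bj with def2-svp, three starts each, one group turned) two or three were found, the next about as high as the lowest on ten.

How high is the climb? I take up a blind forecast made from the structures alone. The forecaster expected an alkyne to react somewhat more slowly than an alkene, because the linear triple bond would have to bend. It thought one ester group would give moderate activation. The forecaster reasoned that the methoxy group would lower the barrier against a bare diene. The forecaster reasoned that the cis arrangement at C4 would force the methoxy group inward and cost conformational energy. And where would the step end? The forecaster judged the ring closure strongly exothermic, because the alkyne pi bond would be weak and the product would keep its conjugation.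

I need an energy now. Here the level is ωB97M-V/def2-TZVP//B3LYP-D3(BJ)/def2-SVP in the gas phase, energies are told in electronic energy and a barrier is measured from the separated molecules, save where something else is named.

The saddle point comes out with a barrier that comes to 21.2 kcal/mol above the separated molecules, in electronic energy at ωB97M-V/def2-TZVP//B3LYP-D3(BJ)/def2-SVP in the gas phase.

The blind forecast of 18.0 kcal/mol for the barrier in electronic energy above the separated molecules at ωB97M-V/def2-TZVP//B3LYP-D3(BJ)/def2-SVP in the gas phase lies 3.2 kcal/mol under the calculated value.

That count starts at the separated molecules. The two partners also form a complex, a minimum at the reactant end of the path. Starting there, the calculation gives a barrier that comes to 24.3 kcal/mol above the complex of the two partners, in electronic energy at ωB97M-V/def2-TZVP//B3LYP-D3(BJ)/def2-SVP in the gas phase.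

I look at the same two zeros with the method that made the geometries. Counted from the complex of the two partners the barrier in electronic energy at B3LYP-D3(BJ)/def2-SVP in the gas phase is 5.1 kcal/mol higher than counted from the separated molecules. The depth of the complex is no sharp number here: in a double-zeta basis close partners borrow each other's basis functions, and that lowers both the complex and the transition state by a few kcal/mol against the separated molecules.

Next I keep the geometries and change the method. The barrier in electronic energy above the separated molecules in the gas phase, always with the saddle point and the minima on both sides as optimised at B3LYP-D3(BJ)/def2-SVP, comes to 15.0 kcal/mol at B3LYP-D3(BJ)/def2-SVP, 20.9 kcal/mol at M06-2X/def2-TZVP, 13.3 kcal/mol at PBE0-D3(BJ)/def2-SVP, 15.9 kcal/mol at PBE0-D3(BJ)/def2-TZVP and 21.2 kcal/mol at ωB97M-V/def2-TZVP.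

I go pair by pair against the geometry's own method. From B3LYP-D3(BJ)/def2-SVP to M06-2X/def2-TZVP//B3LYP-D3(BJ)/def2-SVP the barrier, counted from the separated molecules, rises by 5.9 kcal/mol; both barriers are in electronic energy in the gas phase.

Second pair. From B3LYP-D3(BJ)/def2-SVP to PBE0-D3(BJ)/def2-SVP//B3LYP-D3(BJ)/def2-SVP the barrier, counted from the separated molecules, falls by 1.7 kcal/mol; both barriers are in electronic energy in the gas phase.

Third pair. From B3LYP-D3(BJ)/def2-SVP to PBE0-D3(BJ)/def2-TZVP//B3LYP-D3(BJ)/def2-SVP the barrier, counted from the separated molecules, moves by 0.9 kcal/mol: the two values count as about the same; both barriers are in electronic energy in the gas phase.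

Last, I put a continuum around the molecules. At B3LYP-D3(BJ)/def2-SVP, in electronic energy, a conductor-like polarizable continuum model of acetonitrile in place of the gas phase moves the barrier, counted from the separated molecules, by 0.7 kcal/mol: the two values count as about the same; at B3LYP-D3(BJ)/def2-SVP, in electronic energy, the SMD (solvation model based on density) continuum model of acetonitrile in place of the gas phase moves the barrier, counted from the separated molecules, by 0.1 kcal/mol: the two values count as about the same.

Now the other solvent. At B3LYP-D3(BJ)/def2-SVP, in electronic energy, a conductor-like polarizable continuum model of toluene in place of the gas phase moves the barrier, counted from the separated molecules, by 0.5 kcal/mol: the two values count as about the same; at B3LYP-D3(BJ)/def2-SVP, in electronic energy, the SMD (solvation model based on density) continuum model of toluene in place of the gas phase moves the barrier, counted from the separated molecules, by 0.2 kcal/mol: the two values count as about the same.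

Where does the step lead? The ring closure comes to a -66.1 kcal/mol reaction energy between the separate, relaxed molecules of the two sides, in electronic energy at ωB97M-V/def2-TZVP//B3LYP-D3(BJ)/def2-SVP in the gas phase.

The blind forecast of -48.0 kcal/mol for the reaction energy in electronic energy between the separate, relaxed molecules of the two sides at ωB97M-V/def2-TZVP//B3LYP-D3(BJ)/def2-SVP in the gas phase lies 18.1 kcal/mol over the calculated value.

The path itself shows a -63.1 kcal/mol reaction energy between the minima at the two ends of the path, in electronic energy at ωB97M-V/def2-TZVP//B3LYP-D3(BJ)/def2-SVP in the gas phase.

The geometry's own method gives a -61.6 kcal/mol reaction energy between the minima at the two ends of the path, in electronic energy at B3LYP-D3(BJ)/def2-SVP in the gas phase.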